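On the reacting atoms of `c1ccc([N-:6][N+:8]#[CH:5])cc1` sit a phenyl group, on N6, and a hydrogen, on C5, while N8 stands between them and carries no group. The drawing puts a negative formal charge on N6 and a positive one on N8. The second molecule, `COB(OC)[C:2]#[CH:4]`, has a hydrogen on C4 and the dimethoxyboryl group on C2. The whole change is drawn in `c1ccc([N-:6][N+:8]#[CH:5])cc1.COB(OC)[C:2]#[CH:4]>>COB(OC)[c:2]1[n:6](-c2ccccc2)[n:8][cH:5][cH:4]1`.

What happens in every member? Two new bonds form, C5-C4 and N6-C2. The drawn product contains a ring of five atoms: C2, C4, C5, N8 and N6. The reacting atoms form a ring of the same size at the transition state.

What differs between the members? The partner `[CH:5]#[N+:8][N-:6]c1ccccc1` stays the same, and only the group on C2 changes. That group therefore stands on the carbon that takes up the bond to the phenyl-bearing N6. In the dimethoxyboryl member, boron is bonded directly to C2 and carries two methoxy groups. The other three alkynes, `[CH:4]#[C:2]c1ccccn1`, `[CH:4]#[C:2]c1cccnc1` and `[CH:4]#[C:2]c1ccc(F)cc1`, each join a six-membered ring to C2 through a ring carbon. In the 2-pyridyl member, the ring nitrogen is bonded to that carbon. In the 3-pyridyl member, one ring carbon lies between them. The 4-fluorophenyl member has an all-carbon ring, with fluorine on the ring carbon opposite the point of attachment. So the members fall into one boron-bound group and three carbon-bound rings, two of which hold a nitrogen.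

What would each group do to the barrier? The forecaster reasoned that groups withdrawing electrons from C2 would lower it. The forecaster expected that the dimethoxyboryl member would have the lowest barrier. It reasoned that the boron would withdraw strongly and would keep the empty orbital of the alkyne low. The forecaster thought that the ring nitrogen of the 2-pyridyl member would pull electron density directly from C2. It reasoned that the nitrogen of the 3-pyridyl member would act mainly inductively, and that this barrier would sit above the 2-pyridyl one. The forecaster judged that fluorine would both withdraw and donate back, and that the 4-fluorophenyl member would have the highest barrier.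

How high are the barriers? The setting, unless another is named: electronic energy, ωB97M-V/def2-TZVP//B3LYP-D3(BJ)/def2-SVP, the gas phase, with a barrier measured from the separated molecules. On the sequence of the four members: the blind forecast that the barriers would rise in the order the dimethoxyboryl member, the 2-pyridyl member, the 3-pyridyl member and the 4-fluorophenyl member holds as far as the calculation tells them apart: in rising order of the barrier in electronic energy above the separated molecules at ωB97M-V/def2-TZVP//B3LYP-D3(BJ)/def2-SVP in the gas phase: the dimethoxyboryl member, 2.7 kcal/mol; the 3-pyridyl member, 5.8 kcal/mol, and the 2-pyridyl member, 6.0 kcal/mol, and the 4-fluorophenyl member, 6.5 kcal/mol, about the same. The four barriers cover a range of 3.8 kcal/mol between the lowest and the highest value of the barrier in electronic energy above the separated molecules at ωB97M-V/def2-TZVP//B3LYP-D3(BJ)/def2-SVP in the gas phase in the series.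

Does the reaction energy move with the barrier? In rising order of the reaction energy in electronic energy between the separate, relaxed molecules of the two sides at ωB97M-V/def2-TZVP//B3LYP-D3(BJ)/def2-SVP in the gas phase: the 2-pyridyl member, -111.0 kcal/mol; the 3-pyridyl member, -109.7 kcal/mol, and the 4-fluorophenyl member, -109.5 kcal/mol, about the same; the dimethoxyboryl member, -106.9 kcal/mol.

What do the reacting atoms look like at the top of the climb? The optimised structures have C5-C4 at 2.25 Å and N6-C2 at 2.70 Å at the transition state of the dimethoxyboryl member and C5-C4 at 2.24 Å and N6-C2 at 2.71 Å at the transition state of the 2-pyridyl member. The remaining two have C5-C4 at 2.26 Å and N6-C2 at 2.69 Å at the transition state of the 3-pyridyl member and C5-C4 at 2.24 Å and N6-C2 at 2.74 Å at the transition state of the 4-fluorophenyl member.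

How far have the new bonds come at that point? Bond orders are Wiberg bond orders in the IAO basis, at B3LYP-D3(BJ)/def2-SVP. On this scale, C5-C4 has made 18% of its change in bond order at the transition state of the dimethoxyboryl member, and N6-C2 has made 9% of its change in bond order. Among the pyridyl members, C5-C4 has made 19% of its change in bond order at the transition state of the 2-pyridyl member, and N6-C2 has made 9% of its change in bond order. Likewise, C5-C4 has made 19% of its change in bond order at the transition state of the 3-pyridyl member, and N6-C2 has made 9% of its change in bond order. The remaining member gives the same kind of pair: C5-C4 has made 20% of its change in bond order at the transition state of the 4-fluorophenyl member, and N6-C2 has made 9% of its change in bond order. Placed on the path, the transition state is early in all four members.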